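`O[C:6](C[CH:4]([NH2:2])[CH3:1])=[O:7]`

Let us start with the bookkeeping of bonds. Two bonds are made: C6-C1 forms and O7-H2 forms. Two are given up: C1-C4 breaks and N2-H2 breaks. Here is the whole change with its labels, `O[C:6](C[CH:4]([NH2:2])[CH3:1])=[O:7]>>[H]/[N:2]=[CH:4]/C[C:6](O)([OH:7])[CH3:1]`.

Read the reactant `[CH3:1][CH:4]([NH2:2])C[C:6](=[O:7])O` with me. C4 carries the methyl carbon C1, the amino nitrogen N2 and a methylene group, and that methylene group leads on to the acid carbon C6. O7 is the doubly bonded oxygen on C6, and H2 sits on N2. What has to travel? The methyl group goes from C4 to C6, and H2 goes from N2 to O7. In the drawn product `[H]/[N:2]=[CH:4]/C[C:6]([CH3:1])(O)[OH:7]` C4-N2 rises to a double bond and C6-O7 drops to a single bond. C6 now holds two hydroxyl groups and the methyl group, and an imine stands at the other end of the chain.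

How are the reacting atoms arranged at the saddle point? They form a ring of six atoms there. The saddle point and the minima on both sides of it were optimised at B3LYP-D3(BJ)/def2-SVP, and each further level is a single point on those geometries.

Two questions are open. How high is the barrier for this methyl and hydrogen transfer? And how much does the number move when you change the level? You need a convention for that: energies are given in electronic energy at B3LYP-D3(BJ)/def2-SVP in the gas phase, unless something else is named, and a barrier is counted from the minimum at the reactant end of the path.

Take the barrier now, going from one level to the next. The calculation gives the following result: on the geometries optimised at B3LYP-D3(BJ)/def2-SVP, the saddle point's and those of the minima on both sides, the barrier in electronic energy above the minimum at the reactant end of the path in the gas phase comes to 78.7 kcal/mol at B3LYP-D3(BJ)/def2-SVP, 79.9 kcal/mol at B3LYP/def2-SVP, 83.8 kcal/mol at M06-2X/def2-TZVP and 83.2 kcal/mol at ωB97M-V/def2-TZVP.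

What about the two ends of the path? At the geometry's own level the calculation gives a reaction energy in electronic energy between the minima at the two ends of the path at B3LYP-D3(BJ)/def2-SVP in the gas phase that comes to 21.7 kcal/mol. With the dispersion term left out you get a reaction energy in electronic energy between the minima at the two ends of the path at B3LYP/def2-SVP//B3LYP-D3(BJ)/def2-SVP in the gas phase that comes to 22.0 kcal/mol. The next level yields a reaction energy in electronic energy between the minima at the two ends of the path at M06-2X/def2-TZVP//B3LYP-D3(BJ)/def2-SVP in the gas phase that comes to 19.7 kcal/mol. The remaining one yields a reaction energy in electronic energy between the minima at the two ends of the path at ωB97M-V/def2-TZVP//B3LYP-D3(BJ)/def2-SVP in the gas phase that comes to 20.7 kcal/mol.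

Now the shifts in the barrier, in the same order of levels. What does the dispersion term do? According to the calculation, at B3LYP-D3(BJ)/def2-SVP, in electronic energy, the D3(BJ) dispersion term lowers the barrier, counted from the minimum at the reactant end of the path, by 1.2 kcal/mol. For the next level the calculation finds that, in electronic energy in the gas phase, the change from B3LYP-D3(BJ)/def2-SVP to M06-2X/def2-TZVP//B3LYP-D3(BJ)/def2-SVP raises the barrier, counted from the minimum at the reactant end of the path, by 5.1 kcal/mol. And for the remaining level it finds that, in electronic energy in the gas phase, the change from B3LYP-D3(BJ)/def2-SVP to ωB97M-V/def2-TZVP//B3LYP-D3(BJ)/def2-SVP raises the barrier, counted from the minimum at the reactant end of the path, by 4.5 kcal/mol.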